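`[Pd+:4]<-1(<-[P:1](C)(CCC[P:5]1(C)C)C)[C@@H:6]([CH2:3]c1c(c2c(nc1C)sc(C(=O)c1ccccc1)c2N)C)C(OC)=O`

Next to the palladium, Pd4, sit two phosphorus atoms, P1 and P5, and one carbon, C6, with its methyl ester. Here is the step, as a note for you to read alongside the drawing: `[Pd+:4]<-1(<-[P:1](C)(CCC[P:5]1(C)C)C)[C@@H:6]([CH2:3]c1c(c2c(nc1C)sc(C(=O)c1ccccc1)c2N)C)C(OC)=O>>[PdH+:4]<-1<-2(<-[P:5](C)(CCC[P:1]2(C)C)C)<-[CH:3](c2c(C)c3c(sc(c3N)C(=O)c3ccccc3)nc2C)=[CH:6]1C(OC)=O`

The step is the loss of a beta hydrogen from a cationic palladium alkyl to the metal. The ligands of Pd4 at the start include bis(dimethylphosphino)propane. Behind the coordinates and energies stands the neural network potential OrbMol v2. The chain of three carbons between P1 and P5 completes a six-membered ring through Pd4, and each phosphorus also carries two methyl groups. C6 is bonded to C3, and C3 carries H3 and a fused ring system. That system is a six-membered ring with one nitrogen, where methyl groups flank the point of attachment, joined to a five-membered ring with one sulfur that bears an amino group and a benzoyl group. Now for the atoms that move. As drawn, Pd4-H3 forms, and C3-H3 breaks; C3 joins Pd4 as part of the bound alkene. On that alkene the ester stays on C6 and the fused rings stay on C3. This is a single step of the cycle, from a complex taken as already formed.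

Some questions come before the geometry. Is the metal already in touch with H3 before the step begins? The drawing leaves it out, but at the start H3 and C3 are already held by Pd4, an agostic contact. What stands opposite what on the metal? At the start C6 stands across Pd4 from P1, at the end the former H3 from P5, and no rearranged form was calculated. How do the ester and the fused rings lie on the alkene? At the end the two groups on the bound alkene stand on opposite sides of the double bond. What charge does the complex carry, and is anything paired with it? The complex is a singly charged cation, taken without a counterion.

Now the shape at the three points, starting with the atoms that trade partners. At the outset C3-H3 is 1.20 Å, at the top 1.73 Å. Pd4-H3 moves from 1.59 Å at the top to 1.57 Å at the finish. Pd4-C3 is 2.33 Å at the outset and 2.32 Å at the top. Next comes the carbon pair that becomes the alkene. Pd4-C6 runs from 2.06 Å at the outset to 2.18 Å at the top and to 2.29 Å at the finish, and C6-C3 is 1.49 Å at the outset, 1.41 Å at the top and 1.37 Å at the finish. The phosphorus atoms follow. At the top Pd4-P5 is 2.33 Å; it is 2.26 Å at the outset and 2.37 Å at the finish, and Pd4-P1 goes from 2.34 Å through 2.28 Å at the top to 2.24 Å. Keep one angle at the metal in view as well. The angle C6-Pd4-P5 is 100° at the outset, 99° at the top and 92° at the finish.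

Last come the energies, and where they come from. OrbMol v2 was fitted to ωB97M-V/def2-TZVPD; a small network taught at this level on similar steps corrected its electronic energies. With that in hand, read the profile from the left. Energies are gas-phase electronic energy, counted from the starting form. Follow H3 and the path crosses a saddle point 5.1 kcal/mol above the start. The barrier rests on one initial conformer. The step ends 2.5 kcal/mol above its start. Two remarks go with these figures. One barrier of the step, forward or back, lies near the method's error. Zero-point energy is not part of the electronic energies, while a hydrogen moves in this step.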